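`N#C[C:6]1=[CH:10]CCC1=O.FC(F)(F)[C:2](=[O:7])[O:5][OH:3]`

On the alkene carbons of the ring partner, C6 carries a cyano group and is bonded to the ketone carbon of the ring, while C10 carries one hydrogen and is bonded to a ring methylene carbon; on the other partner, O3 holds H3 and is bonded to O5, and O5 is bonded to C2, a carbonyl carbon that bears a trifluoromethyl group: `N#C[C:6]1=[CH:10]CCC1=O.FC(F)(F)[C:2](=[O:7])[O:5][OH:3]>>N#C[C@:6]12C(=O)CC[C@H:10]1[O:3]2.FC(F)(F)[C:2]([OH:7])=[O:5]`.

The step drawn here, read from left to right, is an epoxidation of an alkene by a peracid (the Prilezhaev reaction).

The ring partner, `N#C[C:6]1=[CH:10]CCC1=O`, is a cyclopentenone, a five-membered ring that holds the ketone and the C6-C10 double bond; the peracid, `[O:7]=[C:2]([O:5][OH:3])C(F)(F)F`, is trifluoroperacetic acid. On the product side stand `N#C[C@@:6]12[O:3][C@@H:10]1CCC2=O`, an epoxide fused to a cyclopentanone, and `[O:5]=[C:2]([OH:7])C(F)(F)F`, trifluoroacetic acid. O3 is the atom that passes to the ring: O3-O5 breaks, and C6-O3 and C10-O3 are new bonds. C6, C10 and O3 make up a three-membered ring, and C6-C10 drops to a single bond. In the product, C6 and C10 are drawn as stereocentres, each with a defined configuration. H3 passes from O3 to O7: O3-H3 breaks and H3-O7 forms. At the carbonyl carbon, C2-O7 drops to a single bond and O5-C2 rises to a double bond, which leaves a carboxylic acid group with the former H3 on O7.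

The geometries come from B3LYP-D3(BJ)/def2-SVP and stay the same at both levels; by reaction energy is meant the difference between the separate, relaxed molecules of the two sides; the comparison is of electronic energies in the gas phase. The reaction energy of this step is -47.7 kcal/mol at M06-2X/def2-TZVP, -44.9 kcal/mol at ωB97M-V/def2-TZVP: a shift of +2.8 kcal/mol. For this class (503 counted steps), the median shift is +3.1 kcal/mol and eight of ten fall between +2.5 kcal/mol and +3.8 kcal/mol; this step is among those counted and lies inside that span. For a further step of this class, add 3.1 kcal/mol to the value at M06-2X/def2-TZVP, and the result estimates its reaction energy at ωB97M-V/def2-TZVP; the margin is 0.7 kcal/mol, as far as that span reaches from the median; the margin tells how well the one level can stand in for the other in this class, not how accurate either is. On this step: -47.7 kcal/mol plus 3.1 kcal/mol gives -44.6 kcal/mol; at ωB97M-V/def2-TZVP the calculation gives -44.9 kcal/mol; 0.3 kcal/mol apart, inside the margin.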